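How high is the barrier of the step `CC[N+:1](=[CH2:4])[O-:6].C[C:3]#[C:5]CC#N>>CC[N:1]1[CH2:4][C:5](CC#N)=[C:3](C)[O:6]1`, and which number does "the barrier" stand for?

In the nitrone `[CH2:4]=[N+:1]([O-:6])CC`, N1 carries an ethyl group and O6, and C4 is a bare methylene end with no substituent. In the alkyne `C[C:3]#[C:5]CC#N`, C3 carries a methyl group and C5 a cyanomethyl arm, with one methylene between C5 and the cyano group. C4-C5 and O6-C3 form in the same step, C4-N1 drops to a single bond and C5-C3 drops to a double bond. The product `CC[N:1]1[CH2:4][C:5](CC#N)=[C:3](C)[O:6]1` holds a ring of five atoms: N1, C4, C5, C3 and O6.

The step drawn here, read from left to right, is a 1,3-dipolar cycloaddition of a nitrone to an alkyne.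

The forecaster reasoned that the methylene would insulate the cyano group from C5 and leave it a weak effect. The forecaster thought that the unsubstituted C4 would keep the nitrone small and reactive. Both alkyne substituents would have to bend out of line during the rehybridization of C3 and C5, and that would meet some resistance. The forecaster expected these effects to put the barrier above that of a terminal alkyne. The forecaster argued that turning two pi bonds into two single bonds should bring a gain in energy. It expected the lost delocalization of the nitrone to take back part of that gain.

The level is ωB97M-V/def2-TZVP//B3LYP-D3(BJ)/def2-SVP in the gas phase, the energies are given in electronic energy and a barrier is counted from the separated molecules, unless something else is named. The calculation finds a barrier of 11.7 kcal/mol in electronic energy above the separated molecules at ωB97M-V/def2-TZVP//B3LYP-D3(BJ)/def2-SVP in the gas phase. The blind forecast of 19.0 kcal/mol for the barrier in electronic energy above the separated molecules at ωB97M-V/def2-TZVP//B3LYP-D3(BJ)/def2-SVP in the gas phase was 7.3 kcal/mol too high.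

The same saddle point can be quoted in other kinds of energy. The next kind along brings a barrier of 13.1 kcal/mol in electronic energy with zero-point energy above the separated molecules at ωB97M-V/def2-TZVP//B3LYP-D3(BJ)/def2-SVP in the gas phase. Thermal terms then yield a barrier of 12.5 kcal/mol in enthalpy above the separated molecules at ωB97M-V/def2-TZVP//B3LYP-D3(BJ)/def2-SVP in the gas phase. The harmonic treatment of the vibrations comes to a barrier of 26.7 kcal/mol in free energy (harmonic, 1 atm) above the separated molecules at ωB97M-V/def2-TZVP//B3LYP-D3(BJ)/def2-SVP in the gas phase. Treating the soft vibrations by Grimme's scheme leads to a barrier of 26.9 kcal/mol in free energy (low modes after Grimme, 1 atm) above the separated molecules at ωB97M-V/def2-TZVP//B3LYP-D3(BJ)/def2-SVP in the gas phase.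

The standard state says at which fixed pressure or concentration each molecule is counted, and for a dissolved species it is a fixed molar concentration. On that footing the harmonic treatment arrives at a barrier of 24.8 kcal/mol in free energy (harmonic, 1 M) above the separated molecules at ωB97M-V/def2-TZVP//B3LYP-D3(BJ)/def2-SVP in the gas phase. Grimme's scheme on the same footing comes to a barrier of 25.0 kcal/mol in free energy (low modes after Grimme, 1 M) above the separated molecules at ωB97M-V/def2-TZVP//B3LYP-D3(BJ)/def2-SVP in the gas phase.

Every one of these counts from the separated molecules, and a second starting point exists. Counting from there, the calculation places a barrier of 20.3 kcal/mol in electronic energy above the complex of the two partners at ωB97M-V/def2-TZVP//B3LYP-D3(BJ)/def2-SVP in the gas phase. Counted from the complex of the two partners the barrier in electronic energy at B3LYP-D3(BJ)/def2-SVP in the gas phase is 11.4 kcal/mol higher than counted from the separated molecules. One caution: in a basis of this size each partner borrows the other's basis functions once the two are close, which lowers the complex and the transition state by a few kcal/mol against the separated molecules (basis-set superposition).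

Where does the step lead? The path ends with a reaction energy of -44.2 kcal/mol in electronic energy between the minima at the two ends of the path at ωB97M-V/def2-TZVP//B3LYP-D3(BJ)/def2-SVP in the gas phase. The geometry method has a reaction energy of -40.4 kcal/mol in electronic energy between the minima at the two ends of the path at B3LYP-D3(BJ)/def2-SVP in the gas phase. The two sides show a reaction energy of -53.3 kcal/mol in electronic energy between the separate, relaxed molecules of the two sides at ωB97M-V/def2-TZVP//B3LYP-D3(BJ)/def2-SVP in the gas phase. The blind forecast of -42.0 kcal/mol for the reaction energy in electronic energy between the separate, relaxed molecules of the two sides at ωB97M-V/def2-TZVP//B3LYP-D3(BJ)/def2-SVP in the gas phase was 11.3 kcal/mol too high.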